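How much does the barrier of this step depend on the level of theory?

Begin with the ring in which the bonds change, and read it off the step as drawn: `Clc1cc[c:4]([B:5]2OCCO2)cc1.C[C:6](=[O:8])[OH:7]>>Clc1cc[cH:4]cc1.C[C:6]([O:8][B:5]1OCCO1)=[O:7]`. At the saddle point the reacting atoms form a ring of six: C4, B5, O8, C6, O7 and H7. On the left, B5 is bonded to C4 of the chlorinated benzene ring and belongs to a five-membered ring with two oxygens. In the acid, H7 is bonded to O7, and O8 is the carbonyl oxygen on C6. Now walk round the ring. B5-O8 forms and C4-H7 forms. B5-C4 breaks and H7-O7 breaks. Inside the carboxyl group, O7-C6 rises to a double bond and C6-O8 drops to a single bond. The step drawn here, read from left to right, is a protonolysis of a carbon-boron bond by a carboxylic acid through a six-membered ring.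

Now to your question. The saddle point and the minima on both sides were optimised at B3LYP-D3(BJ)/def2-SVP in gas phase, and every other level here is a single point on those structures. Three things are open. How high is the barrier at the level that found the structures? What does each of the other levels give for this saddle point? And how large is each shift against the geometry's own level?

Before any energy enters, one convention: barriers are counted from the separated molecules; unless something else is named they are given in electronic energy, in the gas phase, at B3LYP-D3(BJ)/def2-SVP. For the level that found the structures, the calculation gives a 15.2 kcal/mol barrier in electronic energy above the separated molecules at B3LYP-D3(BJ)/def2-SVP in the gas phase. Take the single points one at a time. One of them returns a 24.5 kcal/mol barrier in electronic energy above the separated molecules at B3LYP/6-31G(d)//B3LYP-D3(BJ)/def2-SVP in the gas phase. A second returns a 22.2 kcal/mol barrier in electronic energy above the separated molecules at B3LYP/def2-SVP//B3LYP-D3(BJ)/def2-SVP in the gas phase. A third returns a 21.2 kcal/mol barrier in electronic energy above the separated molecules at ωB97M-V/def2-TZVP//B3LYP-D3(BJ)/def2-SVP in the gas phase.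

The two sides of the step have an energy gap of their own, and it deserves a separate look. How far apart do the molecules on the left and on the right lie? The level that found the structures yields a reaction energy in electronic energy between the separate, relaxed molecules of the two sides at B3LYP-D3(BJ)/def2-SVP in the gas phase that comes to -15.3 kcal/mol. The single points, in the same order, begin with a reaction energy in electronic energy between the separate, relaxed molecules of the two sides at B3LYP/6-31G(d)//B3LYP-D3(BJ)/def2-SVP in the gas phase that comes to -17.7 kcal/mol. Next stands a reaction energy in electronic energy between the separate, relaxed molecules of the two sides at B3LYP/def2-SVP//B3LYP-D3(BJ)/def2-SVP in the gas phase that comes to -16.4 kcal/mol. The third single point yields a reaction energy in electronic energy between the separate, relaxed molecules of the two sides at ωB97M-V/def2-TZVP//B3LYP-D3(BJ)/def2-SVP in the gas phase that comes to -14.3 kcal/mol.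

That leaves the shifts of the barrier, and which way each one goes. Taking the levels in the same order, going from B3LYP-D3(BJ)/def2-SVP to B3LYP/6-31G(d)//B3LYP-D3(BJ)/def2-SVP, in electronic energy in the gas phase, raises the barrier, counted from the separated molecules, by 9.2 kcal/mol. The geometry's own level also contains a dispersion term, and that term has a shift of its own: at B3LYP-D3(BJ)/def2-SVP, in electronic energy, the D3(BJ) dispersion term lowers the barrier, counted from the separated molecules, by 6.9 kcal/mol. For the remaining level, going from B3LYP-D3(BJ)/def2-SVP to ωB97M-V/def2-TZVP//B3LYP-D3(BJ)/def2-SVP, in electronic energy in the gas phase, raises the barrier, counted from the separated molecules, by 5.9 kcal/mol.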